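The bonds to be made and broken, named by their atom labels, are read from the reaction `[cH:8]1[cH:7][n:1][n:5][cH:2][n:9]1.CC(=O)O[CH:11]=[CH2:4]>>CC(=O)O[C@@H:11]1[C@@H:2]2[N:5]=[N:1][C@@H:7]([CH:8]=[N:9]2)[CH2:4]1`. As drawn, from left to right, this step is a Diels-Alder reaction of an azine with an alkene. The azine `[cH:8]1[cH:7][n:1][n:5][cH:2][n:9]1` is a six-membered ring of three carbons and three nitrogens. Going round it, the atoms run C8, C7, N1, N5, C2, N9 and back to C8, so N1 and N5 are neighbours and N9 stands alone between C2 and C8. Each of the three ring carbons carries one hydrogen. C2 and C7 are the reacting carbons of the azine, with two ring atoms between them on either side. C2 has two nitrogens as neighbours, N5 and N9, whereas C7 has N1 and C8. The alkene `[CH2:4]=[CH:11]OC(C)=O` is vinyl acetate. Its carbon C11 carries one hydrogen and the oxygen of the acetoxy group, and its carbon C4 is a methylene end with two hydrogens. Two bonds form: C7-C4 joins the methylene end to the azine, and C2-C11 joins the oxygen-bearing carbon to it. None of the drawn bonds breaks. C4-C11 drops to a single bond. In the ring, C7-N1, N5-C2, C8-C7 and C2-N9 each drop to a single bond, while N1-N5 and C8-N9 each rise to a double bond. The product `CC(=O)O[C@H:11]1[CH2:4][C@@H:7]2[CH:8]=[N:9][C@H:2]1[N:5]=[N:1]2` is a bicycle with C2 and C7 as bridgeheads, each now bearing one hydrogen, and three two-atom bridges between them: N1 and N5, C8 and N9, C4 and C11. The acetoxy group stays on C11, now the neighbour of C2. Barriers from the separated molecules, in electronic energy, in the gas phase, on geometries optimised at B3LYP-D3(BJ)/def2-SVP. At B3LYP-D3(BJ)/def2-SVP this step's barrier is 17.1 kcal/mol, at B3LYP-D3(BJ)/def2-TZVP 21.2 kcal/mol: a move by +4.1 kcal/mol. Over 221 steps of the class, computed alike, that change has a median of +4.3 kcal/mol; its middle eight tenths run from +3.6 kcal/mol to +5.5 kcal/mol: this step lies inside that span. The barrier at B3LYP-D3(BJ)/def2-SVP with the class's median added came within 1.2 kcal/mol of the barrier at B3LYP-D3(BJ)/def2-TZVP in eight of ten or more of these steps: allow for as much on a next step of the class. For this step the sum is 21.4 kcal/mol and the barrier at B3LYP-D3(BJ)/def2-TZVP 21.2 kcal/mol: 0.2 kcal/mol apart, within the allowance.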